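Let us put `[H]/[C-:3]=[O+:9]/[CH:8](O)[O:7][OH:2]` on the board and read what sits around the reacting atoms. C3 carries one hydrogen and a formal negative charge, and it is doubly bonded to O9, which carries the formal positive charge. O9 is in turn bonded to C8. C8 is a carbon with four different neighbours: a hydrogen, a hydroxyl group, O9, and O7. O7 begins a hydroperoxide arm, with O2 at its end bearing a hydrogen. So we have a charged carbon at one end of the chain and a peroxide oxygen at the other.

The products are two copies of `O=CO`, and we can see from the labels where each comes from. One copy holds C3, O9 and O2; the other holds C8, O7 and the hydroxyl group that was on C8 all along. For that to happen, C3-O2 forms, so the terminal hydroxyl of the peroxide arm ends up on the charged carbon. O2-O7 breaks, which takes the peroxide apart. O9-C8 breaks, which cuts the chain into its two fragments. C8-O7 rises to a double bond, and that gives the second fragment its carbonyl group. The whole rearrangement is written as `[H]/[C-:3]=[O+:9]/[CH:8](O)[O:7][OH:2]>>[CH:3]([OH:2])=[O:9].O[CH:8]=[O:7]`.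

Now our questions. How high is the saddle point above the reactant minimum? And how far does that number depend on the level at which we evaluate it? Before any energy goes on the board we fix the convention: unless something else is named, an energy here is an electronic energy at B3LYP-D3(BJ)/def2-SVP in the gas phase, and a barrier is counted from the minimum at the reactant end of the path. The other levels are single points on the structures optimised there.

We take the barriers level by level, and on the geometries optimised at B3LYP-D3(BJ)/def2-SVP, the saddle point's and those of the minima on both sides, the barrier in electronic energy above the minimum at the reactant end of the path in the gas phase comes to 25.6 kcal/mol at B3LYP-D3(BJ)/def2-SVP, 26.1 kcal/mol at B3LYP/def2-SVP, 29.0 kcal/mol at M06-2X/def2-TZVP and 28.0 kcal/mol at ωB97M-V/def2-TZVP.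

What of the two ends of the path? At the geometry's own level the calculation gives a reaction energy in electronic energy between the minima at the two ends of the path at B3LYP-D3(BJ)/def2-SVP in the gas phase that comes to -155.0 kcal/mol. With the dispersion term left out we have a reaction energy in electronic energy between the minima at the two ends of the path at B3LYP/def2-SVP//B3LYP-D3(BJ)/def2-SVP in the gas phase that comes to -155.4 kcal/mol. The next single point yields a reaction energy in electronic energy between the minima at the two ends of the path at M06-2X/def2-TZVP//B3LYP-D3(BJ)/def2-SVP in the gas phase that comes to -147.7 kcal/mol. The final one comes out as a reaction energy in electronic energy between the minima at the two ends of the path at ωB97M-V/def2-TZVP//B3LYP-D3(BJ)/def2-SVP in the gas phase that comes to -147.5 kcal/mol.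

Now the shifts in the barrier, in the same order. On the dispersion term, at B3LYP-D3(BJ)/def2-SVP, in electronic energy, the D3(BJ) dispersion term moves the barrier, counted from the minimum at the reactant end of the path, by 0.5 kcal/mol, which counts as about the same. Then, set against B3LYP-D3(BJ)/def2-SVP, M06-2X/def2-TZVP//B3LYP-D3(BJ)/def2-SVP raises the barrier, counted from the minimum at the reactant end of the path, by 3.4 kcal/mol, both in electronic energy in the gas phase. And finally, set against B3LYP-D3(BJ)/def2-SVP, ωB97M-V/def2-TZVP//B3LYP-D3(BJ)/def2-SVP raises the barrier, counted from the minimum at the reactant end of the path, by 2.4 kcal/mol, both in electronic energy in the gas phase.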